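Question: how high is the barrier, how long are the two forming bonds at the saddle point, and where on the path does the transition state lie when `CC(=O)[C:9]#[N+:6][O-:2]` adds to `[CH2:3]=[CH:4][N+](=O)[O-]` to give `CC(=O)C1=NO[C@H]([N+](=O)[O-])C1`?

On seeing the structures, the forecaster thought of a cycloaddition that would close the ring through a single transition state, with no intermediate expected on the way. The forecaster reasoned that both molecules are electron-poor, with the acetyl group and the nitro group each expected to pull the frontier orbitals down. It reasoned that no clear donor would meet a clear acceptor here, so that the orbital interaction should be weaker than in other additions of this kind. The barrier was therefore expected to lie somewhat above the usual range, though the forecaster judged additions of this family to be easy by nature. On the geometry, the forecaster argued that the unsubstituted end of the alkene should be the open and electron-poor terminus, and mistook the carbon end of the other molecule for its most nucleophilic atom, which in a nitrile oxide is the oxygen. The carbon-carbon contact was accordingly expected to be the tighter one at the saddle point, while the oxygen-carbon contact should stay noticeably longer. The forecaster reasoned that oxygen would, on that mistaken premise, be the less reactive terminus and would have to approach the carbon that carries the nitro group. Finally, the forecaster inferred an early transition state, since both new bonds should still be long, the two molecules should be only slightly bent out of shape, and the reaction should release much energy.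

Now the structures themselves. To fix the names, partner A is `CC(=O)[C:9]#[N+:6][O-:2]`, which bears O2, N6 and C9, and partner B is `[CH2:3]=[CH:4][N+](=O)[O-]`, which bears C3 and C4. In the drawn reaction C9-C3 forms and O2-C4 forms, so a ring of five atoms, made of C9, N6, O2, C4 and C3, closes. C9 keeps its acetyl group and C4 keeps its nitro group, while C3 becomes a methylene member of the ring. The triple bond drawn for C9-N6 becomes a double bond in the product, and C3-C4 drops to a single bond.

The geometry of the saddle point comes next, bond by bond. The optimised structure has C9-C3 measuring 2.13 Å at the transition state. On this carbon-carbon distance, the forecast of 2.12 Å for C9-C3 was 0.01 Å too short, which counts as a hit. The other closing contact appears as O2-C4 measuring 2.50 Å. The forecast of 2.50 Å for O2-C4 was exactly right, which counts as a hit. For reference, the finished ring shows C9-C3 measuring 1.50 Å at the product end of the path and O2-C4 measuring 1.41 Å.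

The question of height needs a convention: the level is ωB97M-V/def2-TZVP//B3LYP-D3(BJ)/def2-SVP in the gas phase and the energies are given in electronic energy, unless something else is named; a barrier is counted from the complex of the two partners. The cost of bending each molecule into its shape at the saddle point can be stated separately: the electronic distortion energy of partner B at B3LYP-D3(BJ)/def2-SVP in the gas phase, 3.4 kcal/mol, is smaller than that of partner A, 14.6 kcal/mol. Against this stands an electronic interaction energy of -14.5 kcal/mol between the two distorted partners at the transition state at B3LYP-D3(BJ)/def2-SVP in the gas phase. The whole step ends with a reaction energy in electronic energy between the minima at the two ends of the path at ωB97M-V/def2-TZVP//B3LYP-D3(BJ)/def2-SVP in the gas phase that comes to -48.3 kcal/mol. For the climb itself the calculation finds a barrier in electronic energy above the complex of the two partners at ωB97M-V/def2-TZVP//B3LYP-D3(BJ)/def2-SVP in the gas phase that comes to 14.4 kcal/mol. Set against that number, the blind forecast of 12.5 kcal/mol for the barrier in electronic energy above the complex of the two partners at ωB97M-V/def2-TZVP//B3LYP-D3(BJ)/def2-SVP in the gas phase was 1.9 kcal/mol too low, which counts as a hit.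

What remains is how far the bonding has come at the saddle point. One definition is needed: by bond order is meant the Wiberg bond order in the IAO basis, by charge the IAO charge, at B3LYP-D3(BJ)/def2-SVP. In these terms, C9-C3 stands at 31% of its change in bond order at the transition state, and O2-C4 stands at 17% of its change in bond order. Over both, the two forming bonds have made 24% of their change in bond order on average. As for the place of the saddle point on the path, the blind forecast that the transition state would be early holds: this is an early transition state.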